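What separates the two computed barriers of this step, and what do I allow for on a next step of its kind?

Start with the groups at the reacting atoms in the drawing, `COC[NH2+:6][BH3-:3].C/[CH:1]=[N:9]/C>>COC[NH:6][BH2:3].C[CH2:1][NH:9]C`. As drawn, from left to right, this step is a transfer of two hydrogens from an amine borane to an imine. In the amine borane, N6 carries a methoxymethyl group, H6 and one further hydrogen, and its bond to B3 links a formally positive nitrogen to a formally negative boron that holds H3 and two further hydrogens. In the imine, C1 bears a methyl group and one hydrogen, N9 bears a methyl group, and C1-N9 is drawn double. The step breaks H6-N6 and B3-H3. New in the products are the bonds H6-N9 and H3-C1, and C1-N9 drops to a single bond. N6 is left neutral with one hydrogen, B3 neutral with two.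

Gas phase, electronic energies, barriers from the separated molecules; the geometries come from B3LYP-D3(BJ)/def2-SVP. +7.6 kcal/mol: by so much this step's barrier moves from B3LYP-D3(BJ)/def2-SVP, 6.6 kcal/mol, to ωB97M-V/def2-TZVP, 14.2 kcal/mol. Among the 73 steps of its class computed alike the median move is +7.3 kcal/mol; between +6.9 kcal/mol and +8.7 kcal/mol lie eight of ten: this step lies inside that span. For a next step computed alike expect the barrier at ωB97M-V/def2-TZVP within 1.4 kcal/mol of its barrier at B3LYP-D3(BJ)/def2-SVP plus the class's median: of the steps counted, eight of ten or more bear that out. If nothing is added, this step's barrier at B3LYP-D3(BJ)/def2-SVP is 7.6 kcal/mol off the one at ωB97M-V/def2-TZVP; the sum with the median, 13.9 kcal/mol, is 0.3 kcal/mol off, within the allowance. This step belongs to the 73 steps counted.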